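`C[C@H:6]1[O:2][C:4](=O)[CH2:3][CH:7]=[C:8]1C(=O)C(F)(F)F>>C/[CH:6]=[C:8](\C(=O)C(F)(F)F)[CH:7]=[CH2:3].O=[C:4]=[O:2]`

`CC(C)C[C:8]1=[CH:7][CH2:3][C:4](=O)[O:2][C@H:6]1C>>CC(C)C/[C:8]([CH:7]=[CH2:3])=[CH:6]\C.O=[C:4]=[O:2]`

The two reactions drawn here belong to one class: read from left to right, each is a retro-hetero-Diels-Alder loss of carbon dioxide from a 3,6-dihydro-2-pyranone to a diene.

What stays the same in both members is the skeleton: a six-membered ring that is a cyclic ester. Around the ring, O2 links the carbonyl carbon C4 to C6, which carries a methyl group; C4 is bonded to the methylene carbon C3, C3 to C7, C7 by a double bond to C8, and C8 to C6. In both members two ring bonds break, C3-C4 and C6-O2, and the drawing shows no new link between atoms. C3-C7 rises to a double bond, C8-C6 rises to a double bond, O2-C4 rises to a double bond, and C7-C8 drops to a single bond. The one group that is changed stands on C8: a trifluoroacetyl group in the trifluoroacetyl member, an isobutyl group in the isobutyl member. C8 is an end of neither breaking bond; it stands directly next to C6, one end of C6-O2, and directly next to C7. The products are carbon dioxide, made up of C4, O2 and the carbonyl oxygen, and an open-chain diene with C3 as its methylene end, the methyl group on C6 and the changed group on C8.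

At 1.0 kcal/mol or less a gap counts as too close to call; the geometries come from B3LYP-D3(BJ)/def2-SVP for both kinds of energy, the harmonic frequencies from the same level; a barrier means, for both members, the height above the reactant at its lowest located minimum; the barriers are given at B3LYP-D3(BJ)/def2-SVP, in the gas phase, all of them; a free energy here means 298.15 K and an ideal gas at 1 atm for every molecule. The barriers in electronic energy are 38.1 kcal/mol for the trifluoroacetyl member and 35.8 kcal/mol for the isobutyl member: the two lie 2.3 kcal/mol apart, and the isobutyl member has the lower barrier. In free energy one finds a barrier of 35.4 kcal/mol for the trifluoroacetyl member and of 34.4 kcal/mol for the isobutyl member: the two lie 1.0 kcal/mol apart, too close to call. The change from electronic energy to free energy moves the trifluoroacetyl member's barrier by -2.7 kcal/mol and the isobutyl member's by -1.4 kcal/mol: the gap (the isobutyl member's barrier less the trifluoroacetyl member's) goes from -2.3 kcal/mol to -1.0 kcal/mol and so moves by 1.3 kcal/mol. Taking the counted pairs of the class together, 387 pairs of 306 reactions, a gap moves by 0.5 kcal/mol in the median where a barrier moves by 2.1 kcal/mol (sizes alone), and by 1.1 kcal/mol or less in eight pairs of ten; counted over the 267 pairs whose gap is called in electronic energy: the same order in free energy in 242, the other order in 1, too close to call in 24; the count takes in this pair too. As for a further pair of this class, carry the gap over from electronic energy to free energy unchanged and allow 1.1 kcal/mol, which covers eight cases of ten; the barriers themselves move at least twice as far: 2.1 kcal/mol in the median against 0.5 kcal/mol; what is counted is what the change of the kind of energy does to a pair's gap, not the error of the harmonic treatment. With 1.3 kcal/mol, the move of this pair's gap lies beyond the allowance of 1.1 kcal/mol; the isobutyl member has the lower barrier in electronic energy; in free energy the two are too close to call.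

How often such an estimate holds was counted on some computed cases of the class; for further cases it may hold less often.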